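`C/[CH:8]=[CH:3]/[CH:2]=[CH:10]\[CH:1]=[CH:4]/[CH2:5]c1ccccc1`

A phenyl ring sits on C5 and a methyl group sits on C8 in the step drawn as `C/[CH:8]=[CH:3]/[CH:2]=[CH:10]\[CH:1]=[CH:4]/[CH2:5]c1ccccc1>>C[CH2:8]\[CH:3]=[CH:2]/[CH:10]=[CH:1]\[CH:4]=[CH:5]/c1ccccc1`. C5 is a saturated carbon that carries H5 and joins the ring to the chain. C8 stands at the far end of that chain, which is drawn with double bonds at C3-C8, C10-C2 and C4-C1. The new bond H5-C8 forms and H5-C5 breaks. In the same step, C3-C8, C10-C2 and C4-C1 each drop to a single bond, and C2-C3, C1-C10 and C5-C4 each rise to a double bond. The methyl end becomes an ethyl end, and the ring now hangs on a double bond at C5.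

As drawn, from left to right, this step is a [1,7]-sigmatropic hydrogen shift.

The forecaster reasoned that the phenyl ring on C5 should weaken the breaking bond to H5. It reasoned that the same ring would stabilize the character developing at C5 on the way to the saddle point. The methyl group on C8 was thought to neither hinder nor strongly help. The forecaster concluded that the barrier should lie somewhat below that of a typical unactivated case. For the overall energy, the product would be expected to gain conjugation between ring and chain. The forecaster assumed that the saturated C5 would block this conjugation in the reactant. The change from a methyl end to an ethyl end was thought to count for nothing worth noting. That gain should be worth a real stabilization, so the step should run downhill.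

Turning to the calculation, energies are given in electronic energy at ωB97M-V/def2-TZVP//B3LYP-D3(BJ)/def2-SVP in the gas phase, unless something else is named, and a barrier is counted from the reactant at its lowest located minimum. The climb from the reactant to the saddle point comes out as a barrier in electronic energy above the reactant at its lowest located minimum at ωB97M-V/def2-TZVP//B3LYP-D3(BJ)/def2-SVP in the gas phase that comes to 27.8 kcal/mol. The blind forecast of 22.0 kcal/mol for the barrier in electronic energy above the reactant at its lowest located minimum at ωB97M-V/def2-TZVP//B3LYP-D3(BJ)/def2-SVP in the gas phase lies 5.8 kcal/mol under the calculated value.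

Zero-point energy is the first term to enter, and the step then shows a barrier in electronic energy with zero-point energy above the reactant at its lowest located minimum at ωB97M-V/def2-TZVP//B3LYP-D3(BJ)/def2-SVP in the gas phase that comes to 25.2 kcal/mol. Enthalpy comes next, with a barrier in enthalpy above the reactant at its lowest located minimum at ωB97M-V/def2-TZVP//B3LYP-D3(BJ)/def2-SVP in the gas phase that comes to 24.3 kcal/mol in the calculation. The free energy of activation is the difference in Gibbs free energy between the saddle point and the reactant, the quantity that governs the rate of the step. In the harmonic treatment the step has a barrier in free energy (harmonic, 1 atm) above the reactant at its lowest located minimum at ωB97M-V/def2-TZVP//B3LYP-D3(BJ)/def2-SVP in the gas phase that comes to 28.3 kcal/mol. Going from electronic energy to free energy (harmonic, 1 atm) at B3LYP-D3(BJ)/def2-SVP in the gas phase moves the barrier, counted from the reactant at its lowest located minimum, by 0.5 kcal/mol, which counts as about the same. The low modes after Grimme give a barrier in free energy (low modes after Grimme, 1 atm) above the reactant at its lowest located minimum at ωB97M-V/def2-TZVP//B3LYP-D3(BJ)/def2-SVP in the gas phase that comes to 27.1 kcal/mol. The standard state is the last setting, and here the step shows a barrier in free energy (low modes after Grimme, 1 M) above the reactant at its lowest located minimum at ωB97M-V/def2-TZVP//B3LYP-D3(BJ)/def2-SVP in the gas phase that comes to 27.1 kcal/mol.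

What remains is where the step leads. The path ends with a reaction energy in electronic energy between the minima at the two ends of the path at ωB97M-V/def2-TZVP//B3LYP-D3(BJ)/def2-SVP in the gas phase that comes to -1.6 kcal/mol. The same minima show a reaction energy in electronic energy between the minima at the two ends of the path at B3LYP-D3(BJ)/def2-SVP in the gas phase that comes to -2.3 kcal/mol. The separate molecules show a reaction energy in electronic energy between the separate, relaxed molecules of the two sides at ωB97M-V/def2-TZVP//B3LYP-D3(BJ)/def2-SVP in the gas phase that comes to 0.8 kcal/mol. The blind forecast of -5.0 kcal/mol for the reaction energy in electronic energy between the separate, relaxed molecules of the two sides at ωB97M-V/def2-TZVP//B3LYP-D3(BJ)/def2-SVP in the gas phase lies 5.8 kcal/mol under the calculated value.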